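In `C[c:1]1o[c:2](C)[cH:6][cH:3]1.C1CC([CH:4]=[O:7])C1>>C[C@@:1]12O[C@@:2](C)([CH:6]=[CH:3]1)[O:7][C@@H:4]2C1CCC1`, the ring carbons C1 and C2 each carry a methyl group and each stand next to the ring oxygen, whereas C3 and C6 each carry one hydrogen. In the second molecule, `[O:7]=[CH:4]C1CCC1`, C4 carries one hydrogen and a cyclobutyl group and is double-bonded to O7. Comparing the two sides of the drawing, C1-C4 and C2-O7 are the two new bonds. C4-O7 drops to a single bond, C1-C3 and C6-C2 drop to single bonds, and C3-C6 rises to a double bond. In the product, C1 and C2 each keep their methyl group and the ring oxygen, and O7 links C2 to C4. The step drawn here, read from left to right, is a hetero-Diels-Alder reaction of a diene with a heterodienophile.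

The saddle point was optimised at B3LYP-D3(BJ)/def2-SVP, as were the minima on both sides. Its reacting atoms form a ring of six atoms, and its shape is exo, with cyclobutyl as the reference group. Every other level used here is a single point on those structures. How high is the barrier at the level of the optimisation? What do the other levels give for this saddle point, and by how much does each of their barriers differ from the first value? What sign does the reaction energy take at each level?

Unless something else is named, barriers are counted from the separated molecules and given in electronic energy, in the gas phase, at B3LYP-D3(BJ)/def2-SVP. The level of the optimisation gives the step a barrier of 20.7 kcal/mol at B3LYP-D3(BJ)/def2-SVP in the gas phase, in electronic energy, above the separated molecules. A single point at the first of the other levels gives a barrier of 23.5 kcal/mol at M06-2X/def2-TZVP//B3LYP-D3(BJ)/def2-SVP in the gas phase, in electronic energy, above the separated molecules. The second single point yields a barrier of 20.4 kcal/mol at PBE0-D3(BJ)/def2-TZVP//B3LYP-D3(BJ)/def2-SVP in the gas phase, in electronic energy, above the separated molecules. The third yields a barrier of 21.8 kcal/mol at ωB97M-V/def2-TZVP//B3LYP-D3(BJ)/def2-SVP in the gas phase, in electronic energy, above the separated molecules.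

Now the reaction energies. The level of the optimisation assigns the step a 3.3 kcal/mol reaction energy at B3LYP-D3(BJ)/def2-SVP in the gas phase, in electronic energy, between the separate, relaxed molecules of the two sides. The first two single points give a 0.7 kcal/mol reaction energy at M06-2X/def2-TZVP//B3LYP-D3(BJ)/def2-SVP in the gas phase, in electronic energy, between the separate, relaxed molecules of the two sides and a -0.5 kcal/mol reaction energy at PBE0-D3(BJ)/def2-TZVP//B3LYP-D3(BJ)/def2-SVP in the gas phase, in electronic energy, between the separate, relaxed molecules of the two sides. The third single point comes to a -1.9 kcal/mol reaction energy at ωB97M-V/def2-TZVP//B3LYP-D3(BJ)/def2-SVP in the gas phase, in electronic energy, between the separate, relaxed molecules of the two sides.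

Now the shifts against the barrier at the level of the optimisation, taken in the same order. For the first single point, in electronic energy in the gas phase, the change from B3LYP-D3(BJ)/def2-SVP to M06-2X/def2-TZVP//B3LYP-D3(BJ)/def2-SVP raises the barrier, counted from the separated molecules, by 2.8 kcal/mol. For the second, in electronic energy in the gas phase, the change from B3LYP-D3(BJ)/def2-SVP to PBE0-D3(BJ)/def2-TZVP//B3LYP-D3(BJ)/def2-SVP moves the barrier, counted from the separated molecules, by 0.3 kcal/mol: the two values count as about the same. For the third, in electronic energy in the gas phase, the change from B3LYP-D3(BJ)/def2-SVP to ωB97M-V/def2-TZVP//B3LYP-D3(BJ)/def2-SVP raises the barrier, counted from the separated molecules, by 1.1 kcal/mol.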